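Which bonds have to be made, and which broken? You can read them off `COC(OC)[N:10]=[C:2]=[N:8]C.[O:3]=[CH:1][OH:7]>>COC(OC)[NH:10]/[C:2](=[N:8]/C)[O:3][CH:1]=[O:7]`: N10-H7 and C2-O3 form, and O7-H7 breaks. The step drawn here, read from left to right, is an addition of a carboxylic acid to a carbodiimide over a ring of six, giving the O-acylisourea.

What do you have on the left-hand side? You have two molecules. One is the carbodiimide, in which C2 carries two double bonds, one to N10 and one to N8. N10 bears a carbon with two methoxy groups and a hydrogen on it, and N8 bears a methyl group. The other molecule is formic acid, in which C1 holds a hydrogen of its own, a double bond to O3 and a single bond to O7, while O7 holds H7.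

And on the right-hand side? You have one molecule. Which oxygen of the acid is bound to C2 there? It is O3, the one drawn double to C1 on the left. O3 now links C2 and C1, and O3-C1 drops to a single bond. What becomes of O7? It has lost H7, and C1-O7 rises to a double bond, so C1 is now a formyl carbon with O7 as its carbonyl oxygen. Where has H7 gone? You find it on N10, and N10-C2 drops to a single bond. The nitrogen N10 therefore carries a hydrogen, and C2 is the carbon of an isourea.

The class is one in which two molecules become one; everything here is at B3LYP-D3(BJ)/def2-SVP in the gas phase, the geometries and harmonic frequencies too; for both reaction energies the reactant side's energy is taken off the product side's: a difference between the separate, relaxed molecules of the two sides; free energies are for ideal gases at 298.15 K, each species at 1 atm; the entropy term of a correction is minus that temperature times the change of entropy, so a loss of entropy gives it a plus sign. In electronic energy the reaction energy is -19.1 kcal/mol, in free energy -4.3 kcal/mol: this step's correction comes to +14.8 kcal/mol. By itself the entropy term is +12.9 kcal/mol: of two molecules' translation and rotation only one molecule's is left in the product; the remaining +1.9 kcal/mol of the correction comes from zero-point energy and thermal enthalpy. Over all 30,148 computed steps in which two molecules become one, whatever their class, none larger than 28 non-hydrogen atoms, +18.1 kcal/mol is the median correction, and from +16.0 kcal/mol to +19.8 kcal/mol lie four in five; a step of an unknown class can go by the rule by the count of molecules: add 18.1 kcal/mol to its electronic reaction energy, with a margin of 2.1 kcal/mol. The margin is too narrow for some kinds of joining, though, whose correction is only about 15 kcal/mol. Counting this class alone, 71 steps give a median correction of +15.3 kcal/mol, four in five between +14.6 kcal/mol and +16.4 kcal/mol; this step lies inside that range. The reaction energy in free energy of a further step of this class is estimated as its electronic reaction energy plus 15.3 kcal/mol, the margin being 1.1 kcal/mol, and at least four in five of the counted corrections lie that near the median; it is the correction's spread that the margin measures: how accurate the reaction energy is at this level is another matter. On this step, by the count of molecules alone, -19.1 kcal/mol plus 18.1 kcal/mol gives -1.0 kcal/mol, which lies 3.3 kcal/mol from the computed -4.3 kcal/mol: outside the count's margin of 2.1 kcal/mol. The class's rule yields -19.1 kcal/mol plus 15.3 kcal/mol, that is -3.8 kcal/mol, and leaves 0.5 kcal/mol to the computed -4.3 kcal/mol: inside the class's margin of 1.1 kcal/mol; here the class's rule comes nearer.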